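How hard is this step, and what does its transition state look like: `FC(F)(F)C1(c2cc(C(=S)N)ccn2)C[CH2:9]1.C1(=O)c2c(C([N:2]1[O:8])=O)cccc2>>c1nc(cc(C(=S)N)c1)[C@@]1([CH:9]C1)C(F)(F)F.C1(=O)c2c(cccc2)C([N:2]1[OH:8])=O`?

Begin with the drawing. The substrate carries a three-membered carbon ring. C9 is a methylene carbon of that ring and bears H9. One ring neighbour of C9 is a quaternary carbon with the trifluoromethyl group and a pyridine ring on it. On the other partner, O8 sits on N2 of the phthalimide oxyl, and N2 stands between two carbonyl groups. Reading across the arrow, C9-H9 breaks and H9-O8 forms.

In kind, the step is a hydrogen atom transfer to the phthalimide N-oxyl radical.

What could one tell from the structures alone? The forecaster saw the drawings, the changing bonds, the method and the questions, but no number. The forecaster reasoned that the driving force would be poor. It thought the carbon-hydrogen bonds of a cyclopropane were unusually strong because of high s character in their exocyclic orbitals. It reasoned that the radical on C9 would gain almost no delocalisation from the ring. It thought the pyridine ring and the trifluoromethyl group could offer no stabilisation by conjugation. The new oxygen-hydrogen bond was expected to be comparatively weak. The forecaster argued that an electrophilic oxyl radical should prefer a hydridic hydrogen. It thought the trifluoromethyl group and the pyridine ring would withdraw density from C9, and it expected this to raise the barrier. The forecaster expected a late transition state, with C9-H9 stretched and H9-O8 nearly formed.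

Now the transition state itself. The optimised structure shows an H9-O8 distance of 1.13 Å and C9-H9 at 1.39 Å in the transition state. Set beside these are C9-H9 at 1.08 Å at the reactant end and H9-O8 at 0.98 Å at the path's end. The blind guess of 1.36 Å for C9-H9 at the transition state was 0.03 Å too short. On the oxygen side, the guess of 1.18 Å for H9-O8 proved 0.05 Å too long. Another distance worth reading is N2-O8, where the computation finds an N2-O8 length of 1.25 Å at the reactant end of the path, N2-O8 at 1.33 Å at the transition state and N2-O8 at 1.36 Å at the path's end.

Next, how high is the step? For the energies, barriers are counted from the partners' complex, as gas-phase free energy (1 atm, 298 K, low modes treated after Grimme). The origin of the energies and structures is OrbMol v2, which is a neural network potential. The potential was trained to match ωB97M-V/def2-TZVPD. A small network taught on like steps at the potential's target DFT level adjusted the electronic energies and left the geometries unchanged. The hydrogen transfer costs a 27.3 kcal/mol barrier. The blind forecast of 26.0 kcal/mol for the barrier was 1.3 kcal/mol too low. For the products, the calculation returns a 24.5 kcal/mol reaction energy between the minima at either end, with the products together as one complex. One conformer and arrangement of the partners was followed, and a lower one is not ruled out. The drawing leaves out a hydrogen bond from a hydrogen on nitrogen that stays on its atom to a carbonyl oxygen (two bonds from N2), present at all three points. Thermal terms stem from the uncorrected potential.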